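The step is drawn here: `[Pd+:2]<-1([CH2:1][CH2:3]c2[nH]c(C(NC/C=C/c3[nH]c(nc3)N)=O)cc2)<-[P:6](C(C)C)(C(C)C)CC[P:4]1(C(C)C)C(C)C>>[PdH+:2]<-1<-2(<-[CH2:1]=[CH:3]1c1ccc(C(=O)NC/C=C/c3cnc([nH]3)N)[nH]1)<-[P:4](CC[P:6]2(C(C)C)C(C)C)(C(C)C)C(C)C`

From the far end of the chain, an imidazole ring bearing an amino group carries a carbon-carbon double bond, which leads through a methylene to an amide nitrogen. The amide carbonyl sits on a pyrrole ring, and the other carbon next to the pyrrole nitrogen bears C3. C3 holds H3 and is bonded to C1, and C1 is bonded to Pd2. In the starting complex Pd2 bears bis(diisopropylphosphino)ethane. At the start H3 and C3 are held by Pd2 in an agostic contact, which the drawing does not show. What happens here is the loss of a beta hydrogen from a cationic palladium alkyl to the metal. By the drawing, Pd2-H3 forms, and C3-H3 breaks; C3 joins Pd2 as part of the bound alkene. The neural network potential OrbMol v2 yielded both geometries and energies.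

A blind forecast was made beforehand from the structures, the kind of step and a remark on the starting form, with no number in view; it took the start to be an alkyl already held side-on, with H3 leaning on the cationic metal, so that little reorganisation remained beyond a slide of H3 from C3 onto Pd2 and a rotation of C1 and C3 toward a side-on alkene. The positive charge, it reasoned, made Pd2 strongly electrophilic, which helped cleave the bond, and the chelating diphosphine kept its fixed geometry, so no ligand had to leave. H3 had to enter the site opposite a phosphorus, a strong donor that would destabilise the hydride somewhat and keep the barrier from vanishing. The electron-rich pyrrole ring on C3 was thought to stabilise positive character at that carbon, favouring hydride-like departure of H3, though it added bulk at the alkene end and might strengthen the held start. The amide and aminoimidazole arm was treated as a spectator. The forecaster therefore settled on a small barrier and a saddle point late in geometry, with Pd2-H3 almost a full bond and C3-H3 largely broken, as the hydride form lay near the held form in energy.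

At the start C1 stands across Pd2 from P6, at the end the former H3 from P4, and no rearranged form was calculated. OrbMol v2 imitates ωB97M-V/def2-TZVPD, and a small network taught at that level on like steps corrected the electronic energies. The system holds one positive charge, and the counterion was left out. Numbers mean gas-phase electronic energy, counted from the first minimum, if nothing else is said. The search returns a barrier of 3.8 kcal/mol in electronic energy. One starting conformer underlies the barrier. Vibrational analysis gives 3.1 kcal/mol as the free energy of activation at 298 K and one atmosphere (Grimme's treatment of low modes). The correction enters the electronic energy only, and the thermal terms are the potential's own. The electronic energies hold no zero-point energy, while a hydrogen moves in this step. The guess for the barrier in electronic energy, 5.0 kcal/mol, proved 1.2 kcal/mol too high. The end minus the start comes to -0.8 kcal/mol in electronic energy, and the two count as level. In free energy at 298 K, end minus start is -1.9 kcal/mol. C3-H3 goes from 1.19 Å at the start to 1.66 Å at the saddle; the forecast of 1.55 Å for C3-H3 at the transition state was 0.11 Å too short. At the saddle point Pd2-H3 is 1.59 Å, at the end 1.57 Å; for Pd2-H3 at the saddle the guess stood at 1.60 Å, 0.01 Å too long. At the start Pd2-C3 is 2.31 Å, at the transition state 2.27 Å. At the start Pd2-C1 is 2.05 Å, at the saddle point 2.16 Å, at the end 2.34 Å. At the start C1-C3 is 1.49 Å, at the saddle point 1.41 Å, at the end 1.36 Å. Pd2-P6 runs from 2.35 Å at the start to 2.29 Å in the transition state and to 2.24 Å at the end. Pd2-P4 passes from 2.25 Å through 2.33 Å at the saddle point to 2.38 Å. The angle C1-Pd2-P4 is 102° at the start, 102° at the saddle and 96° at the end.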